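The forecaster could see the structures, the bonds that change, the level and the medium, and it could see no number of the calculation. The reaction as drawn is `CC(=O)[C@H:3]([CH2:4]c1ccccc1)[O:5][CH:6]=[O:1]>>CC(=O)/[CH:3]=[CH:4]/c1ccccc1.[O:5]=[CH:6][OH:1]`. As drawn, from left to right, this step is an ester pyrolysis (syn elimination of an acid from a carboxylic or carbonic ester).

What do the drawn structures say? C3 bears the ketone carbonyl group and the ester oxygen O5. C4 is the neighbouring carbon, with the phenyl ring and H4 on it. O5 is joined to C6, and C6 carries the doubly bonded O1. On the right-hand side the former H4 sits on O1, and formic acid has left C3. So H4-O1 forms, H4-C4 breaks and C3-O5 breaks. C4-C3 rises to a double bond, O5-C6 rises to a double bond and C6-O1 drops to a single bond. The reacting atoms H4, C4, C3, O5, C6 and O1 form a ring of six atoms at the transition state.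

How high should the barrier be? The forecaster reasoned that no charges would be created, so that the barrier would depend on the bond reorganization inside the ring. It reasoned that the phenyl ring on C4 should help the partial breaking of the bond to H4. It expected the new double bond to end up conjugated with that ring and with the ketone carbonyl. Both effects should lower the barrier relative to a plain alkyl formate. The forecaster judged the step demanding all the same, since a carbon-oxygen bond would have to be largely broken while a hydrogen moved between carbon and oxygen.

What should the saddle point look like? The forecaster expected it to be central between the two ends of the path. It expected C3-O5 and H4-C4 to be clearly stretched at that point. It guessed a figure for each of these bonds and one for the barrier.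

Now to the energies. The level is ωB97M-V/def2-TZVP//B3LYP-D3(BJ)/def2-SVP in the gas phase and the energies are given in free energy (low modes after Grimme, 1 M), unless something else is named; a barrier is counted from the reactant at its lowest located minimum. The balance of the step is a reaction energy of 0.4 kcal/mol in free energy (low modes after Grimme, 1 M) between the separate, relaxed molecules of the two sides at ωB97M-V/def2-TZVP//B3LYP-D3(BJ)/def2-SVP in the gas phase. The climb to the saddle point is a barrier of 47.0 kcal/mol in free energy (low modes after Grimme, 1 M) above the reactant at its lowest located minimum at ωB97M-V/def2-TZVP//B3LYP-D3(BJ)/def2-SVP in the gas phase. The blind forecast of 38.0 kcal/mol for the barrier in free energy (low modes after Grimme, 1 M) above the reactant at its lowest located minimum at ωB97M-V/def2-TZVP//B3LYP-D3(BJ)/def2-SVP in the gas phase came out 9.0 kcal/mol too low.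

What does the path look like between its ends? The path has a single stage. Its saddle point carries a single imaginary frequency of 1283i cm-1. Which bonds stretch in that mode? H4-O1 makes up 52% of the stretching of the three forming and breaking bonds in the imaginary mode, and H4-C4 makes up 47% of the stretching of the three forming and breaking bonds in the imaginary mode. For the bond to the ester oxygen, C3-O5 makes up 1% of the stretching of the three forming and breaking bonds in the imaginary mode.

How far has H4 moved off C4? The optimised structures have an H4-C4 distance of 1.10 Å at the reactant end of the path and an H4-C4 distance of 1.29 Å at the transition state. The forecast of 1.35 Å for H4-C4 came out 0.06 Å too long, which counts as a hit.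

Next comes the bond that ties the ester to C3. The calculation has a C3-O5 distance of 1.45 Å at the reactant end of the path and a C3-O5 distance of 1.99 Å at the transition state. The forecast of 2.05 Å for C3-O5 came out 0.06 Å too long, which counts as a hit.

And where does H4 land? On the oxygen side the path has an H4-O1 distance of 1.34 Å and an H4-O1 distance of 1.00 Å at the product end of the path.

What do the bonds themselves look like at the saddle point? By bond order is meant the Wiberg bond order in the IAO basis, by charge the IAO charge, at B3LYP-D3(BJ)/def2-SVP. The bonds being made and broken stand as H4-C4 with a bond order of 0.47 at the transition state, C3-O5 with a bond order of 0.37 and H4-O1 with a bond order of 0.33. Elsewhere in the ring the calculation has C4-C3 with a bond order of 1.31, O5-C6 with a bond order of 1.44 and C6-O1 with a bond order of 1.49.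

What of the charges? For the hydrogen, the calculation finds 0.16 e on H4 at the reactant end of the path and 0.28 e on H4 at the transition state. For the ester oxygen, the figures are -0.34 e on O5 at the reactant end of the path and -0.46 e on O5 at the transition state.

How far has each bond come on its way from one end to the other? H4-O1 has made 46% of its change in bond order, and H4-C4 has made 49% of its change in bond order. H4-C4 and H4-O1 are about equally far along at the transition state. C3-O5 has made 59% of its change in bond order at the transition state. On average the three forming and breaking bonds stand at 51% of their change in bond order. As for where the saddle point lies on the path, the blind forecast that the transition state would be central holds: the saddle point is central.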